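Start with what is drawn. The reactant `CS[C:8](=[S:2])[O:1][CH2:9][CH2:4]C(F)(F)F` carries a thiocarbonyl carbon C8 that is bonded to a methylthio group, to the doubly bonded sulfur S2 and to the oxygen O1. O1 is joined to the methylene carbon C9, and C9 to C4, which bears the trifluoromethyl group and the hydrogen H4. On the way to `CS[C:8](=[O:1])[SH:2]` and `[CH2:9]=[CH:4]C(F)(F)F`, H4-S2 forms while H4-C4 breaks and C9-O1 breaks. C4-C9 rises to a double bond, O1-C8 rises to a double bond, and C8-S2 drops to a single bond. At the transition state the reacting atoms form a ring of six atoms.

From the structures alone, the forecaster reasoned that the trifluoromethyl group on C4 makes H4 more acidic and steadies negative charge on C4 as the hydrogen moves. It reasoned that this should trim the barrier against that of a plain alkyl analogue. The forecaster thought the thione sulfur a good internal base. For the reaction energy, the forecaster argued that trading the carbon-sulfur double bond for a carbon-oxygen double bond should pay for the bonds given up, so that the step would release some energy.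

Now the question is how high the climb is, and for that a convention is needed: unless something else is named, an energy here is an electronic energy at ωB97M-V/def2-TZVP on geometries from B3LYP-D3(BJ)/def2-SVP in the gas phase, and a barrier is counted from the reactant at its lowest located minimum. For this saddle point the calculation gives a barrier of 46.7 kcal/mol in electronic energy above the reactant at its lowest located minimum at ωB97M-V/def2-TZVP//B3LYP-D3(BJ)/def2-SVP in the gas phase. On the height of the climb, the blind forecast of 31.0 kcal/mol for the barrier in electronic energy above the reactant at its lowest located minimum at ωB97M-V/def2-TZVP//B3LYP-D3(BJ)/def2-SVP in the gas phase lies 15.7 kcal/mol under the calculated value. The two products come out with a reaction energy in electronic energy between the separate, relaxed molecules of the two sides at ωB97M-V/def2-TZVP//B3LYP-D3(BJ)/def2-SVP in the gas phase that comes to 14.3 kcal/mol. The blind forecast of -8.0 kcal/mol for the reaction energy in electronic energy between the separate, relaxed molecules of the two sides at ωB97M-V/def2-TZVP//B3LYP-D3(BJ)/def2-SVP in the gas phase lies 22.3 kcal/mol under the calculated value.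

That one saddle point can be quoted in other kinds of energy. With the vibrations of the resting molecule counted in, one gets a barrier of 41.5 kcal/mol in electronic energy with zero-point energy above the reactant at its lowest located minimum at ωB97M-V/def2-TZVP//B3LYP-D3(BJ)/def2-SVP in the gas phase. Next comes a barrier of 41.7 kcal/mol in enthalpy above the reactant at its lowest located minimum at ωB97M-V/def2-TZVP//B3LYP-D3(BJ)/def2-SVP in the gas phase. The step after that in the series yields a barrier of 41.4 kcal/mol in free energy (harmonic, 1 atm) above the reactant at its lowest located minimum at ωB97M-V/def2-TZVP//B3LYP-D3(BJ)/def2-SVP in the gas phase. The free energy of activation is the gap in free energy between the saddle point and the starting material, with thermal and entropy terms included, and it is the quantity that goes into a rate. As a shift, going from electronic energy to free energy (harmonic, 1 atm) at B3LYP-D3(BJ)/def2-SVP in the gas phase lowers the barrier, counted from the reactant at its lowest located minimum, by 5.4 kcal/mol. Treating the soft vibrations differently gives a barrier of 41.5 kcal/mol in free energy (low modes after Grimme, 1 atm) above the reactant at its lowest located minimum at ωB97M-V/def2-TZVP//B3LYP-D3(BJ)/def2-SVP in the gas phase.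

The method can be changed too, with the geometries kept: on the geometries optimised at B3LYP-D3(BJ)/def2-SVP, the saddle point's and those of the minima on both sides, the barrier in electronic energy above the reactant at its lowest located minimum in the gas phase comes to 41.1 kcal/mol at B3LYP-D3(BJ)/def2-SVP, 42.5 kcal/mol at B3LYP-D3(BJ)/6-31G(d), 46.8 kcal/mol at ωB97X-D/def2-SVP and 46.7 kcal/mol at ωB97M-V/def2-TZVP. Seen as shifts, set against B3LYP-D3(BJ)/def2-SVP, B3LYP-D3(BJ)/6-31G(d)//B3LYP-D3(BJ)/def2-SVP raises the barrier, counted from the reactant at its lowest located minimum, by 1.4 kcal/mol, both in electronic energy in the gas phase, and set against B3LYP-D3(BJ)/def2-SVP, ωB97X-D/def2-SVP//B3LYP-D3(BJ)/def2-SVP raises the barrier, counted from the reactant at its lowest located minimum, by 5.7 kcal/mol, both in electronic energy in the gas phase. With the other standard state, the figure to carry away is a barrier of 41.4 kcal/mol in free energy (harmonic, 1 M) above the reactant at its lowest located minimum at ωB97M-V/def2-TZVP//B3LYP-D3(BJ)/def2-SVP in the gas phase.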